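Read the two esters as drawn. In the hydrogen member, `O=C[O:5][CH2:3][CH3:9]`, the carbon C3 sits on the ester oxygen O5 and carries the hydrogen H3 and the methyl carbon C9. In the methyl member, `C[CH2:9][CH2:3][O:5]C=O`, everything around C3 is the same, and C9 is a methylene that bears one further methyl group. The change therefore sits directly on a reacting atom: C9 is the carbon that gives up its bond to C3 and takes on H3. The labelled reactions are `O=C[O:5][CH2:3][CH3:9]>>O=C[O+:5]=[CH-:3].[CH4:9]` and `C[CH2:9][CH2:3][O:5]C=O>>O=C[O+:5]=[CH-:3].C[CH3:9]`. Between reactant and product C9-C3 breaks, C3-H3 breaks and C9-H3 forms. The hydrocarbon on the product side is `[CH4:9]` in one case and `C[CH3:9]` in the other, and the fragment that keeps O5 is `[CH-:3]=[O+:5]C=O` in both. At the saddle point C3, H3 and C9 form a three-membered ring, with O5 outside it.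

What would a chemist guess from these drawings alone? The forecaster pictured C9 at the saddle point as a carbon that would carry some developing charge and partial radical character. It reasoned that an alkyl group on C9 would donate electron density and would help C9 to tolerate that situation. The forecaster thought that the bond from C3 to C9 should be somewhat easier to stretch when C9 bears one carbon substituent more. It argued that the three reacting centres would need less distortion in the methyl member. The forecaster judged that neither effect would be large, since the surroundings of C3 would be identical in the two members. It expected the methyl member to have the lower barrier.

For what follows, energies are given in electronic energy at ωB97X-D3/def2-TZVP in the gas phase, unless something else is named, and a barrier is counted from the reactant as the data set optimised it. The energies at ωB97X-D3/def2-TZVP are those of the data set of Grambow, Pattanaik and Green; the set checked for each saddle point that the motion of the imaginary mode fits the bonds that change and reports no path followed down from any of them; bond orders, charges and any energy named at B3LYP-D3(BJ)/def2-SVP are ours, on the data set's geometries. On which member comes out where: the blind forecast that the methyl member would have the lower barrier holds: the barrier in electronic energy at ωB97X-D3/def2-TZVP in the gas phase (above the reactant as the data set optimised it) for the methyl member, 95.9 kcal/mol, is lower than that for the hydrogen member, 97.3 kcal/mol. As to the size of the gap, the blind forecast of 2.0 kcal/mol for the gap by which the methyl member would lie below the other, both barriers taken in electronic energy at ωB97X-D3/def2-TZVP in the gas phase (above the reactant as the data set optimised it), came out 0.6 kcal/mol too large, which counts as a hit. Put from one member to the other, the barrier in electronic energy at ωB97X-D3/def2-TZVP in the gas phase (above the reactant as the data set optimised it) of the methyl member lies 1.4 kcal/mol below that of the hydrogen member.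

Now the two saddle points themselves. A word on the yardstick: the bond orders are of Wiberg's kind, in the IAO basis, at B3LYP-D3(BJ)/def2-SVP on the data set's geometries. Going through C9-C3, C9-H3 and C3-H3 for both members, the calculation finds that the two members are about the same in the mean share of their change in bond order that the three forming and breaking bonds have made, the share of its change in bond order that C9-H3 has made, the share of its change in bond order that C3-H3 has made, the share of its change in bond order that C9-C3 has made and the synchronicity, all at the transition state. On its position, the transition state is central in both members. That leaves the product side, where the hydrocarbon and the oxygen-bearing fragment were optimised in one structure: the reaction energy in electronic energy at ωB97X-D3/def2-TZVP in the gas phase (between the two sides as the data set optimised them) for the hydrogen member, 86.0 kcal/mol, is lower than that for the methyl member, 87.2 kcal/mol.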